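The bonds that have to be made and broken carry their atom labels in the reaction as drawn: `C=[C:5]([C:8](=O)O)/[CH:2]=[N:3]/N>>C=[C:5]=[CH:2][N:3](N)[C:8](=O)O`. A class here gathers steps in which the same bonds change; in this step a carbon-nitrogen bond forms, a carbon-carbon bond breaks, a carbon-carbon single bond becomes a double bond and a carbon-nitrogen double bond becomes a single bond; its fellow members are steps that start from one molecule, from a public data set, recomputed here. The sorting looks at the changing bonds and at which of them share an atom, at nothing beyond in the molecule; the members hold up to 10 non-hydrogen atoms. C8-N3 is the bond to be made and C8-C5 the bond to be broken. The reactant is an open-chain hydrazone, in which C2 carries one hydrogen and is double-bonded to N3, and N3 bears an amino group. C5 is the branching carbon next to C2: it holds a terminal methylene group through a double bond and C8 through a single bond. C8 is the carbon of a carboxylic acid group, with one doubly bonded oxygen and one hydroxyl oxygen. C8 is joined to C5 in the reactant and to N3 in the product, and those two atoms stand two bonds apart, through C2. At the saddle point the reacting atoms C8, N3, C2 and C5 form a ring of four atoms. C5-C2 rises to a double bond and C2-N3 drops to a single bond. The product is an allene: C5 now has double bonds on both sides, to the methylene carbon and to C2. N3 now bears three single bonds, to C2, to its amino nitrogen and to C8, and the carboxyl group on N3 makes the product a carbamic acid. Measured from the minimum at the reactant end of the path, the two barriers share one level, B3LYP-D3(BJ)/def2-SVP in the gas phase, which also gave geometries and harmonic frequencies; in this class one molecule passes through the saddle point. The zero-point energy is the vibrational energy left at absolute zero; the saddle point's share less the starting point's is added to the electronic barrier. This step's barrier: 69.5 kcal/mol in electronic energy, 67.3 kcal/mol with zero-point energy; the correction is -2.2 kcal/mol. In the 281 steps counted for this class the median correction is -2.1 kcal/mol, four in five from -3.2 kcal/mol to -1.4 kcal/mol; this step's correction lies inside that range. With 2.1 kcal/mol taken off, the electronic barrier met the barrier with zero-point energy within 1.1 kcal/mol in at least four of five counted steps; the same serves for a further step of the class. The rule's answer for this step is 67.4 kcal/mol, the calculated barrier 67.3 kcal/mol; they part by 0.1 kcal/mol: inside the margin.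

How often such an estimate holds was counted on some computed cases of the class; for further cases it may hold less often.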